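The ring of atoms in which the bonds change belongs to the saddle point of this step: `Cc1ccc(/[CH:9]=[CH:8]/[CH2:7][O:3][C:5](C(Cl)(Cl)Cl)=[NH:2])cc1>>Cc1ccc([C@H:9]([CH:8]=[CH2:7])[NH:2][C:5](C(Cl)(Cl)Cl)=[O:3])cc1`. The step drawn here, read from left to right, is a [3,3]-sigmatropic rearrangement of an allylic imidate to an amide (the Overman type). At the saddle point that ring has six atoms, N2, C5, O3, C7, C8 and C9, in the chair shape. In the reactant `Cc1ccc(/[CH:9]=[CH:8]/[CH2:7][O:3][C:5](=[NH:2])C(Cl)(Cl)Cl)cc1`, C5 carries a trichloromethyl group, a double bond to N2 and a single bond to O3, and N2 bears one hydrogen. O3 links C5 to the methylene carbon C7. C7 is bonded to C8, which is joined by a trans double bond to C9. C8 bears one hydrogen, and C9 bears one hydrogen and a para-tolyl group. N2-C9 forms between the two atoms at the ends of this sequence, and O3-C7, at its middle, breaks. C5-O3 rises to a double bond and N2-C5 drops to a single bond. C7-C8 rises to a double bond and C8-C9 drops to a single bond. The product `[CH2:7]=[CH:8][C@H:9]([NH:2][C:5](=[O:3])C(Cl)(Cl)Cl)c1ccc(C)cc1` is an amide in which O3 is the carbonyl oxygen on C5. C9 is now a stereocentre, drawn with one configuration, and bears N2, the para-tolyl group, one hydrogen and a vinyl group made up of C8 and the terminal methylene C7. The two barriers told here count from the reactant at its lowest located minimum; in this class one molecule passes through the saddle point; all at B3LYP-D3(BJ)/def2-SVP in the gas phase, the geometries and harmonic frequencies too. At absolute zero the vibrations still hold energy, the zero-point energy; its change up to the saddle point corrects the electronic barrier. For this step the calculation gives 28.6 kcal/mol in electronic energy and 27.1 kcal/mol with zero-point energy: its correction is -1.5 kcal/mol. Among 226 steps of this class the correction runs from -1.7 kcal/mol to -0.9 kcal/mol in four cases of five, with -1.2 kcal/mol as its median; the step told here lies inside that range. An estimate for a further step of the class: its electronic barrier with 1.2 kcal/mol taken off, give or take 0.5 kcal/mol; at least four counted steps in five bear that out. 28.6 kcal/mol less 1.2 kcal/mol leaves 27.4 kcal/mol; computed: 27.1 kcal/mol; the gap, 0.3 kcal/mol, lies inside the margin.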